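`[CH2:5]=[N+:3]=[N-:6].N#Cc1cccc([C:4]#[CH:8])c1>>N#Cc1cccc([C:4]2=[CH:8][CH2:5][N:3]=[N:6]2)c1`

`[CH2:5]=[N+:3]=[N-:6].c1coc([C:4]#[CH:8])n1>>c1coc([C:4]2=[CH:8][CH2:5][N:3]=[N:6]2)n1`

Each of the two reactions drawn here, read from left to right, is a 1,3-dipolar cycloaddition of a diazo compound to an alkyne.

The single change between the two structures is the group on C4: a 3-cyanophenyl ring in the 3-cyanophenyl member, an oxazol-2-yl ring in the oxazol-2-yl member. The diazo partner in each is diazomethane, `[CH2:5]=[N+:3]=[N-:6]`, with C5 as its methylene carbon, N3 as the central nitrogen bearing the formal positive charge and N6 as the terminal nitrogen bearing the formal negative charge. The other partner is a terminal alkyne: C8 carries the hydrogen and C4 carries the group. Two bonds form, C5-C8 and N6-C4, and no bond is drawn as breaking. C5-N3 drops to a single bond, and the triple bond C8-C4 becomes a double bond. The group sits directly on C4, an atom of the new bond N6-C4. In the 3-cyanophenyl member, a ring carbon joins the benzene ring to C4, and the cyano group stands meta to that junction. In the oxazol-2-yl member, the five-membered ring is joined to C4 through its carbon between ring oxygen and ring nitrogen. Each product holds a new five-membered ring of C4, C8, C5, N3 and N6, with double bonds C8-C4 and N3-N6, a methylene at C5 and no formal charges.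

The barriers are given in electronic energy, in the gas phase; no lower barrier is named where the two lie within 1.0 kcal/mol; each structure is the one optimised at B3LYP-D3(BJ)/def2-SVP, whatever the level of its energy; the two barriers have the same kind of zero: the separated molecules. The 3-cyanophenyl member comes to a barrier of 11.5 kcal/mol at B3LYP-D3(BJ)/def2-SVP, the oxazol-2-yl member to one of 10.7 kcal/mol, a gap of 0.8 kcal/mol: too close to call. At ωB97M-V/def2-TZVP, the 3-cyanophenyl member has a barrier of 15.5 kcal/mol and the oxazol-2-yl member one of 14.3 kcal/mol: the two lie 1.2 kcal/mol apart, and the oxazol-2-yl member has the lower barrier. The 3-cyanophenyl member's barrier moves by +4.0 kcal/mol from B3LYP-D3(BJ)/def2-SVP to ωB97M-V/def2-TZVP, the oxazol-2-yl member's by +3.6 kcal/mol; with its sign, as the oxazol-2-yl member's barrier less the 3-cyanophenyl member's, the gap reads -0.8 kcal/mol and then -1.2 kcal/mol: a move of 0.4 kcal/mol. With 327 pairs of 313 reactions of this class counted, a barrier's move has a median size of 3.5 kcal/mol, a gap's move one of 0.4 kcal/mol, and eight of ten gaps move by no more than 1.1 kcal/mol; of the 226 pairs whose gap is called at B3LYP-D3(BJ)/def2-SVP, the order at ωB97M-V/def2-TZVP is the same in 209, the reverse in 4 and too close to call in 13; this pair is one of those counted. When a further pair of the class is taken up, take the gap at B3LYP-D3(BJ)/def2-SVP as the estimate of the gap at ωB97M-V/def2-TZVP, usually to within 1.1 kcal/mol; the barriers themselves move at least twice as far: 3.5 kcal/mol in the median against 0.4 kcal/mol; what is counted is what the change of level does to a pair's gap, not the error of either level. Here the gap moves by 0.4 kcal/mol, which is within the allowance of 1.1 kcal/mol; too close to call at B3LYP-D3(BJ)/def2-SVP, the pair's order is called at ωB97M-V/def2-TZVP: the oxazol-2-yl member has the lower barrier.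

How often such an estimate holds was counted on some computed cases of the class; for further cases it may hold less often.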